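In `[CH2:4]=[N+:8]=[N-:7].C[C:2](C=O)=[CH2:9]>>C[C@@:2]1(C=O)[N:7]=[N:8][CH2:4][CH2:9]1`, C2 carries a methyl group and a formyl group, while C4 and C9 are methylene ends that carry hydrogens alone, and the two nitrogens carry no substituent. The step drawn here, read from left to right, is a 1,3-dipolar cycloaddition of a diazo compound to an alkene. The diazo compound is diazomethane: C4 is joined by a double bond to the central nitrogen N8, and N8 is joined by a double bond to the terminal nitrogen N7. As drawn, N8 bears a positive formal charge and N7 a negative one, and the molecule as a whole is neutral. The alkene is methacrolein. Its carbon-carbon double bond joins the methylene end C9 to C2, and the formyl group stands directly on C2, with one carbon-carbon single bond between its carbon-oxygen double bond and C2.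

Two bonds form. C4-C9 joins the carbon end of the diazo compound to the methylene end of the alkene, and N7-C2 joins the terminal nitrogen to the carbon that bears the methyl and formyl groups. C4-N8 drops to a single bond, and C9-C2 drops to a single bond. N8-N7 is drawn as a double bond on both sides of the arrow. At the saddle point the reacting atoms form a ring of five atoms, and in this transition state the carbonyl of the formyl group lies s-cis to the reacting carbon-carbon double bond.

The product holds a new five-membered ring of C2, N7, N8, C4 and C9, with a nitrogen-nitrogen double bond in the ring and no formal charges. C2 now bears four different groups and is a stereocentre, drawn as one configuration.

Both barriers count from the separated molecules, at B3LYP-D3(BJ)/def2-SVP in the gas phase, with geometries and harmonic frequencies of that level; in this class two molecules meet at the saddle point. Vibrations keep half a quantum each even at absolute zero: the zero-point energy; its change on the way to the saddle point goes into the barrier. 8.1 kcal/mol in electronic energy, 10.0 kcal/mol with zero-point energy: a correction of +1.9 kcal/mol. In the 641 reactions counted for this class the median correction is +1.6 kcal/mol, four in five from +1.2 kcal/mol to +2.0 kcal/mol. A margin of 0.4 kcal/mol around the electronic barrier plus 1.6 kcal/mol took in at least four in five of these reactions: keep it for a further reaction. This reaction's own sum, 9.7 kcal/mol, misses the computed 10.0 kcal/mol by 0.3 kcal/mol: inside the margin.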